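Student: How high is the barrier when a hydrogen moves across three carbons in one molecule, and how closely could somebody have estimated it from the drawing alone?

Let me begin with what the forecaster could see, and what not. It had the reactant `[H]/N=[CH:4]/[C:9](O)=[C:2](/N)O`. It had the product `N=[C:4]=[C:9](O)[CH:2](N)O`. It also had the list of the bonds that change, the method and the medium. It had no energy, no optimised geometry, no number from the calculation at all.

Read the drawing yourself before we go on. C4 is the imine carbon and carries H4. C9 is the middle carbon with a hydroxyl group. C2 carries an amino group and a hydroxyl group. C4-H4 breaks and C2-H4 forms, so the hydrogen travels from one end of the three-carbon chain to the other. In the drawn product C4 is doubly bonded both to nitrogen and to C9, and C2 has four single bonds. The reacting atoms C4, C9, C2 and H4 close a ring of four atoms at the transition state.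

Now the reasoning from the structures. The forecaster reasoned that the hydrogen has to bridge the two outer carbons across C9 in a cramped four-centre arrangement. It reasoned that the hydrogen could not point well along either bond axis there, and that the orbital phases of such a shift should line up poorly. The forecaster concluded that the barrier would be very high. It thought that the hydroxyl and amino groups might ease the cost somewhat, but that they could not remove what the small ring demands. On the look of the transition state, the forecaster argued that the reactant is a conjugated chain and that the product would give this conjugation up. The step should therefore cost energy, and the transition state was expected to lie toward the product side. The forecaster pictured H4 closer to C2 than to C4, with both distances expected to be stretched beyond an ordinary bond between carbon and hydrogen.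

Then the calculation, beginning with the geometry. At the start, the bond that will break shows a C4-H4 distance of 1.10 Å at the reactant end of the path. In the optimised saddle point the same pair of atoms has a C4-H4 distance of 1.45 Å at the transition state. For this breaking bond, the forecast of 1.48 Å for C4-H4 is 0.03 Å longer than the calculated value and counts as a hit. The other contact of the hydrogen comes out as a C2-H4 distance of 1.51 Å, on its way to a C2-H4 distance of 1.11 Å at the product end of the path. The blind forecast of 1.42 Å for C2-H4 at the transition state is 0.09 Å shorter than the calculated value and counts as a hit. Even so, the guess that H4 would sit closer to C2 than to C4 does not hold: it is slightly closer to C4.

Lengths tell where the hydrogen is; bond orders tell how much bonding it has on each side. A word on definitions: the charges are IAO charges and the bond orders are of Wiberg's kind, in the IAO basis, at B3LYP-D3(BJ)/def2-SVP. The computed saddle point has a bond order of 0.42 for C4-H4 at the transition state and a bond order of 0.41 for C2-H4. The carbon chain under the hydrogen shows a bond order of 1.49 for C9-C4 and a bond order of 1.09 for C2-C9. Counted as progress, the two forming and breaking bonds have made 49% of their change in bond order on average. As to where on the path the saddle point stands, the blind forecast that the transition state would be late does not hold: the transition state is central.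

That leaves your question about the height. The convention for the energies is this: unless something else is named, an energy here is an electronic energy at ωB97M-V/def2-TZVP on geometries from B3LYP-D3(BJ)/def2-SVP in the gas phase, and a barrier is counted from the minimum at the reactant end of the path. From one minimum to the other the step has a reaction energy of 27.6 kcal/mol in electronic energy between the minima at the two ends of the path at ωB97M-V/def2-TZVP//B3LYP-D3(BJ)/def2-SVP in the gas phase. The climb to the four-membered saddle point amounts to a barrier of 81.2 kcal/mol in electronic energy above the minimum at the reactant end of the path at ωB97M-V/def2-TZVP//B3LYP-D3(BJ)/def2-SVP in the gas phase. Set beside that value, the blind forecast of 65.0 kcal/mol for the barrier in electronic energy above the minimum at the reactant end of the path at ωB97M-V/def2-TZVP//B3LYP-D3(BJ)/def2-SVP in the gas phase lies 16.2 kcal/mol under the calculated value.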